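The trimethylsilyl member: `C[Si](C)(C)/[CH:9]=[CH:6]/[CH2:5][B:1](Cl)Cl>>C[Si](C)(C)[C@H:9]([CH:6]=[CH2:5])[B:1](Cl)Cl`. The trifluoromethoxy member: `FC(F)(F)O/[CH:9]=[CH:6]/[CH2:5][B:1](Cl)Cl>>FC(F)(F)O[C@@H:9]([CH:6]=[CH2:5])[B:1](Cl)Cl`.

Read from left to right, both reactions drawn here are of one class: each is a 1,3-borotropic shift of an allylboron compound.

Same in both: a three-carbon allyl chain, C5, C6 and C9, with a dichloroboryl group on its methylene end, C5. Each reactant is an allylboron compound in which B1 carries two chlorines, and both chlorines stay on boron. In the reactants C5-C6 is drawn single and C6-C9 double. The bond changes are shared as well: B1-C9 forms and B1-C5 breaks, so boron moves from one end of the chain to the other in the same step. C5-C6 rises to a double bond, and C6-C9 drops to a single bond.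

The one thing changed is the group on C9. In the trimethylsilyl member, C9 carries a trimethylsilyl group, attached through silicon. In the trifluoromethoxy member, C9 carries a trifluoromethoxy group, attached through oxygen. Either way the group sits directly on the atom that gains the bond to boron, and C6 lies between it and C5, the atom that loses boron.

Each product is again an allylboron compound, now with a terminal alkene at C5 and C6. C9 is a stereocentre bearing hydrogen, C6, the dichloroboryl group and the changed group.

Either member's barrier starts from the reactant at its lowest located minimum; all barriers here come from one level, B3LYP-D3(BJ)/def2-SVP, in the gas phase; one set of geometries, from B3LYP-D3(BJ)/def2-SVP, serves both kinds of energy, and the harmonic frequencies come from there too; gaps of 1.0 kcal/mol or less are left uncalled; to get the zero-point-corrected energy, the harmonic vibrations' zero-point energy is added to the electronic energy.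

In electronic energy the barrier is 21.2 kcal/mol for the trimethylsilyl member and 28.2 kcal/mol for the trifluoromethoxy member; between the two lies a gap of 7.0 kcal/mol, the trimethylsilyl member being the lower.

The trimethylsilyl member comes to a barrier of 21.0 kcal/mol in the zero-point-corrected energy, the trifluoromethoxy member to one of 27.7 kcal/mol: the trimethylsilyl member has the lower barrier, by 6.7 kcal/mol.

With the change of the kind of energy the trimethylsilyl member's barrier moves by -0.2 kcal/mol and the trifluoromethoxy member's by -0.5 kcal/mol; the gap between the two, counted as the trifluoromethoxy member's barrier less the trimethylsilyl member's, changes from +7.0 kcal/mol to +6.7 kcal/mol, by 0.3 kcal/mol.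

Taking the counted pairs of the class together, 130 pairs of 95 reactions, by size, the median move is 0.5 kcal/mol for a barrier and 0.3 kcal/mol for a gap, and eight gaps of ten move by 0.6 kcal/mol or less; 88 of the pairs have a gap that is called in electronic energy: in the zero-point-corrected energy the order is kept in 72 of these, turned round in none and too close to call in 16; this pair is one of those counted.

If a further pair of this class is in question, carry the gap over from electronic energy to the zero-point-corrected energy unchanged and allow 0.6 kcal/mol, which covers eight cases of ten; a single barrier moves further, though by less than twice as much: 0.5 kcal/mol in the median against 0.3 kcal/mol; how true the harmonic treatment is lies outside these numbers.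

Here the gap moves by 0.3 kcal/mol, which is within the allowance of 0.6 kcal/mol; the pair's order holds: the trimethylsilyl member has the lower barrier in electronic energy and in the zero-point-corrected energy.

How often such an estimate holds was counted on some computed cases of the class; for further cases it may hold less often.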